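Here is today's step, so copy it down and look at it with me: `C[CH:9]=[N+:6]=[N-:1].CCO[C:8]1=[CH:3]CCC1>>CCO[C@@:8]12CCC[C@@H:3]1[C@@H:9](C)[N:6]=[N:1]2`. The forecaster thought that the diazo compound would act as the three-atom component and that the ring double bond would be the two-atom partner. The step drawn here, read from left to right, is a 1,3-dipolar cycloaddition of a diazo compound to an alkene. Partner A is `C[CH:9]=[N+:6]=[N-:1]`, which bears N1, N6 and C9, and partner B is `CCO[C:8]1=[CH:3]CCC1`, which bears C3 and C8.

What can you read off the drawing? C9 carries a methyl group and one hydrogen, N6 bears the formal plus charge and N1 the formal minus charge. C8 carries the ethoxy group, and C3 carries one hydrogen. Both sit in a five-membered carbon ring. C9-C3 forms and N1-C8 forms. C3-C8 drops to a single bond, and so does C9-N6. The new ring runs through C9, N6, N1, C8 and C3, five atoms in all, and it shares C3-C8 with the old ring.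

Now follow the reasoning made from those structures alone. The forecaster reasoned that C9 would be the electron-rich end of the dipole and that N1 would be the electron-poor end. It expected the ethoxy oxygen to push density onto C3, and it thought that C8 would be the better site to receive the nitrogen. The forecaster judged both partners to be electron-rich overall, and it inferred that the frontier orbital gap would be fairly wide. That gap was thought to decide the height of the barrier.

What about the two contacts at the transition state? The forecaster expected C9 with C3 to be the main interaction, and it expected that contact to be clearly the shorter one. The forecaster argued that N1-C8 would lag since C8 would become a quaternary centre. It also reasoned that the terminal nitrogen would be the less reactive end once the carbon contact stood. It concluded that the transition state would sit midway between reactants and product.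

Now open the calculation and keep your notes beside you. The optimised transition state has a single imaginary frequency of 473i cm-1, and along the path the bonds change in one stage. Begin with the two carbons, where the structure has C9-C3 measuring 2.23 Å at the transition state. The forecast of 2.20 Å for C9-C3 was 0.03 Å too short, which counts as a hit. And the nitrogen end? There you find N1-C8 measuring 2.40 Å. The forecast of 2.55 Å for N1-C8 was 0.15 Å too long, which counts as a hit. For scale, the finished ring has C9-C3 measuring 1.54 Å at the product end of the path and N1-C8 measuring 1.50 Å.

How far along is the structure, then? Lengths alone leave that open, so turn to bond orders. Bond orders are Wiberg bond orders in the IAO basis and charges are IAO charges, at B3LYP-D3(BJ)/def2-SVP. The new bonds carry a bond order of 0.33 for C9-C3 at the transition state and a bond order of 0.24 for N1-C8. The old framework shows a bond order of 1.29 for C9-N6, a bond order of 1.49 for C3-C8 and a bond order of 2.23 for N6-N1. C9-C3 stands at 34% of its change in bond order, and N1-C8 stands at 25% of its change in bond order. On average the two forming bonds stand at 30% of their change in bond order. The blind forecast that the transition state would be central does not hold: the saddle point is early.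

That leaves the energies, so note the convention. The level is PBE0-D3(BJ)/def2-TZVP//B3LYP-D3(BJ)/def2-SVP in the gas phase, the energies are given in electronic energy and a barrier is counted from the complex of the two partners, unless something else is named. Where does the path end? The step comes with a -38.3 kcal/mol reaction energy at PBE0-D3(BJ)/def2-TZVP//B3LYP-D3(BJ)/def2-SVP in the gas phase, in electronic energy, between the minima at the two ends of the path. And what does it cost to bend each partner into its transition-state shape? The electronic distortion energy of partner A at B3LYP-D3(BJ)/def2-SVP in the gas phase, 19.0 kcal/mol, is larger than that of partner B, 10.6 kcal/mol. Now put the pieces of the climb side by side: the 19.0 kcal/mol of electronic energy to distort partner A, the 10.6 kcal/mol of electronic energy to distort partner B and the electronic interaction energy of -15.4 kcal/mol between them add up to the barrier of 14.2 kcal/mol in electronic energy above the separated molecules at B3LYP-D3(BJ)/def2-SVP in the gas phase.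

Finally, how high is the climb from the complex? The calculation arrives at a barrier of 17.6 kcal/mol at PBE0-D3(BJ)/def2-TZVP//B3LYP-D3(BJ)/def2-SVP in the gas phase, in electronic energy, above the complex of the two partners. The blind forecast of 19.0 kcal/mol for the barrier in electronic energy above the complex of the two partners at PBE0-D3(BJ)/def2-TZVP//B3LYP-D3(BJ)/def2-SVP in the gas phase was 1.4 kcal/mol too high, which counts as a hit.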